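Student: If a paper quotes a barrier for this cycloaddition, how far does that number depend on the level named beside it?

Tutor: Let us start with the structures themselves. The diene is `Cl[c:3]1o[cH:4][cH:2][cH:8]1`, a five-membered ring with one oxygen atom. C3 carries the chlorine and is bonded to the ring oxygen; C4, on the other side of that oxygen, carries a hydrogen. Between them run C8 and C2. The partner is `NC(=O)[CH:6]=[CH2:9]`, where C6 bears the primary amide group and C9 is a plain methylene end. The whole change is `Cl[c:3]1o[cH:4][cH:2][cH:8]1.NC(=O)[CH:6]=[CH2:9]>>NC(=O)[C@@H:6]1[C@:3]2(Cl)O[C@@H:4]([CH:2]=[CH:8]2)[CH2:9]1`.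

Two bonds form: C3-C6 is a new bond and C4-C9 is a new bond. In the drawn product C3-C8 drops to a single bond, C2-C4 drops to a single bond, and C6-C9 drops to a single bond, while C8-C2 rises to a double bond. So the chlorinated carbon ends up joined to the amide-bearing carbon, and the oxygen becomes a bridge in `NC(=O)[C@H]1C[C@@H]2C=C[C@@]1(Cl)O2`. At the saddle point the reacting atoms form a ring of six atoms, and the approach located is the exo one, with the amide partner s-cis.

How high is the climb to that saddle point, and what does the product side give back? Before any energy, the convention: energies are given in electronic energy at B3LYP-D3(BJ)/def2-SVP in the gas phase, unless something else is named, and a barrier is counted from the separated molecules. The geometries come from that very level, and there the optimised structures yield a barrier in electronic energy above the separated molecules at B3LYP-D3(BJ)/def2-SVP in the gas phase that comes to 15.1 kcal/mol. For the product side the same level has a reaction energy of -15.5 kcal/mol in electronic energy between the separate, relaxed molecules of the two sides at B3LYP-D3(BJ)/def2-SVP in the gas phase.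

What do the other levels say on these same geometries? Take the other basis set beside the same functional name to begin with: in electronic energy in the gas phase, the change from B3LYP-D3(BJ)/def2-SVP to B3LYP-D3(BJ)/6-31G(d)//B3LYP-D3(BJ)/def2-SVP moves the barrier, counted from the separated molecules, by 0.4 kcal/mol, which counts as about the same. The product side there shows a reaction energy of -17.6 kcal/mol in electronic energy between the separate, relaxed molecules of the two sides at B3LYP-D3(BJ)/6-31G(d)//B3LYP-D3(BJ)/def2-SVP in the gas phase.

Next come the two levels built on the second functional name. For the one with the split-valence basis, in electronic energy in the gas phase, the change from B3LYP-D3(BJ)/def2-SVP to PBE0-D3(BJ)/def2-SVP//B3LYP-D3(BJ)/def2-SVP lowers the barrier, counted from the separated molecules, by 3.4 kcal/mol. For its triple-zeta companion, in electronic energy in the gas phase, the change from B3LYP-D3(BJ)/def2-SVP to PBE0-D3(BJ)/def2-TZVP//B3LYP-D3(BJ)/def2-SVP moves the barrier, counted from the separated molecules, by 0.2 kcal/mol, which counts as about the same.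

Then the two range-separated levels. With the split-valence basis, in electronic energy in the gas phase, the change from B3LYP-D3(BJ)/def2-SVP to ωB97X-D/def2-SVP//B3LYP-D3(BJ)/def2-SVP raises the barrier, counted from the separated molecules, by 3.1 kcal/mol. With the triple-zeta basis, in electronic energy in the gas phase, the change from B3LYP-D3(BJ)/def2-SVP to ωB97M-V/def2-TZVP//B3LYP-D3(BJ)/def2-SVP raises the barrier, counted from the separated molecules, by 4.3 kcal/mol.

To have all six values side by side for your notes: on the geometries optimised at B3LYP-D3(BJ)/def2-SVP, the saddle point's and those of the minima on both sides, the barrier in electronic energy above the separated molecules in the gas phase comes to 15.1 kcal/mol at B3LYP-D3(BJ)/def2-SVP, 14.8 kcal/mol at B3LYP-D3(BJ)/6-31G(d), 11.8 kcal/mol at PBE0-D3(BJ)/def2-SVP, 14.9 kcal/mol at PBE0-D3(BJ)/def2-TZVP, 19.4 kcal/mol at ωB97M-V/def2-TZVP and 18.2 kcal/mol at ωB97X-D/def2-SVP.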